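Here is the step: `Brc1ccc([C@H]2C[C:4](=[O:2])c3cc(Br)cc(Br)c3N2)cc1.[RuH:6]<-1<-2<-3<-4<-5<-6(<-[c]7([cH]5[cH]1[c]4([cH]3[cH]27)C)C(C)C)[O]CC[NH:5]6C>>Brc1ccc([C@H]2C[C@H:4]([OH:2])c3cc(Br)cc(Br)c3N2)cc1.[Ru:6]<-1<-2<-3<-4<-56([N:5](CC[O]6)C)<-[cH]6[cH]5[c]1([cH]4[cH]2[c]63C(C)C)C`. By the drawing, C4-H6 and O2-H5 form while Ru6-H6 and N5-H5 break. Behind both geometries and energies stands OrbMol v2, which is a neural network potential. Arrows mark ligand atoms that lend electrons to the metal, and neighbouring carbons with arrows are held side-on as one unit. At the start Ru6 bears cymene and an amino alkoxide. Read the metal side first: Ru6 also carries the hydride H6, while N5 carries H5 and a methyl group, and the chain from N5 ends at the alkoxide oxygen on the metal. The ring ligand carries a methyl group and an isopropyl group. On the substrate side, C4-O2 is a ketone inside a ring that contains a secondary amine nitrogen and is fused to a benzene ring with bromine on it. A bromophenyl group sits on the stereocentre next to that ring nitrogen. In kind, the step is a transfer of two hydrogens, one from ruthenium and one from nitrogen, to a carbonyl group. In the drawn product the ketone has become a secondary alcohol, C4 is a new stereocentre, and N5 sits on Ru6 with its methyl group and its chain. This is a single step of the cycle, from a complex treated as formed.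

The drawing leaves several things open. Do the partners stay together through the step? How do they sit against each other? Do the moving hydrogens travel in a single stretch or in stages? The two drawn molecules lie together as one complex at the start and at the end. In the arrangement computed, the aromatic ring on C4 faces the ring ligand of Ru6. Bond lengths at the start and the end are left out, as too few were checked.

Now the shape, beginning with the atom that leaves the metal for the carbonyl carbon. C4-H6 measures 1.20 Å at the top, and Ru6-H6 is 2.01 Å at the top. Then comes the atom passing from N5 to O2. At the top N5-H5 measures 1.12 Å, and O2-H5 is 1.43 Å at the top. The framework around these atoms comes next. O2-C4 is 1.32 Å at the top, and Ru6-N5 is 2.12 Å at the top. The angles give the line of each transfer. At the top the angle Ru6-H6-C4 comes to 153°, and at the top the angle N5-H5-O2 comes to 172°. The hydride still bridges metal and carbon at the saddle point, nearer to carbon, while the proton is on the move. The path runs through to the alcohol, and it is less sure that no ion pair, with the hydride alone moved, lies on the way behind a saddle point of its own.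

What does the climb cost, and where does the step end up? OrbMol v2 approximates ωB97M-V/def2-TZVPD, and a small network taught at that level on similar steps corrected the electronic energies. The electronic energies contain no zero-point energy, while a hydrogen moves in this step. Gas-phase electronic energy is meant, counted from the starting minimum. The complex has to cross a 15.6 kcal/mol barrier. Only one starting arrangement and conformer of the partners was followed. Counted from the start, the final form is 1.1 kcal/mol higher, and that form sits behind a barrier that comes to 14.5 kcal/mol for the way back.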